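Which bonds have to be made and broken in `FC(F)[CH2:1][OH:5].COC[N:9]=[CH2:8]>>FC(F)[CH:1]=[O:5].COC[NH:9][CH3:8]`? H1-C1 and O5-H5 break, while H1-C8 and H5-N9 form.

What becomes of the heavy atoms that lose or gain these hydrogens? C1-O5 rises to a double bond, and C1 ends as a carbonyl carbon bearing the difluoromethyl group. C8-N9 drops to a single bond. C8 ends as a methyl group on N9, and N9 now carries the former H5 and keeps its methoxymethyl group. H1 passes from carbon to carbon, and H5 passes from oxygen to nitrogen. The step drawn here, read from left to right, is an uncatalysed transfer of two hydrogens from an alcohol to an imine.

Where does the geometry of this step come from? The saddle point and the minima on both sides were optimised at B3LYP-D3(BJ)/def2-SVP, in the gas phase. Every other level here is a single point on those geometries. Three questions remain open: how high is the barrier at each level, how do the two sides of the reaction lie, and how far does each level's barrier stand from that of the geometry's own level?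

How high is the barrier at the geometry's own level? Unless something else is named, barriers are counted from the separated molecules and given in electronic energy, in the gas phase, at B3LYP-D3(BJ)/def2-SVP. For this step, that convention yields a barrier that comes to 16.9 kcal/mol above the separated molecules, in electronic energy at B3LYP-D3(BJ)/def2-SVP in the gas phase.

What do the other levels give for the same saddle point? Take the same basis set with the dispersion term left out, and the step faces a barrier that comes to 22.4 kcal/mol above the separated molecules, in electronic energy at B3LYP/def2-SVP//B3LYP-D3(BJ)/def2-SVP in the gas phase. The other basis set brings a barrier that comes to 23.9 kcal/mol above the separated molecules, in electronic energy at B3LYP/6-31G(d)//B3LYP-D3(BJ)/def2-SVP in the gas phase. With the dispersion term added on that basis set, the step faces a barrier that comes to 18.5 kcal/mol above the separated molecules, in electronic energy at B3LYP-D3(BJ)/6-31G(d)//B3LYP-D3(BJ)/def2-SVP in the gas phase. The remaining level gives a barrier that comes to 21.4 kcal/mol above the separated molecules, in electronic energy at ωB97X-D/def2-SVP//B3LYP-D3(BJ)/def2-SVP in the gas phase.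

Now the two sides of the reaction, the alcohol and imine on the left and the two products on the right. The geometry's own level gives a reaction energy that comes to -2.2 kcal/mol between the separate, relaxed molecules of the two sides, in electronic energy at B3LYP-D3(BJ)/def2-SVP in the gas phase. Next in the same order comes a reaction energy that comes to -1.8 kcal/mol between the separate, relaxed molecules of the two sides, in electronic energy at B3LYP/def2-SVP//B3LYP-D3(BJ)/def2-SVP in the gas phase. Then stands a reaction energy that comes to -2.6 kcal/mol between the separate, relaxed molecules of the two sides, in electronic energy at B3LYP/6-31G(d)//B3LYP-D3(BJ)/def2-SVP in the gas phase. The next entry is a reaction energy that comes to -2.9 kcal/mol between the separate, relaxed molecules of the two sides, in electronic energy at B3LYP-D3(BJ)/6-31G(d)//B3LYP-D3(BJ)/def2-SVP in the gas phase. The remaining level gives a reaction energy that comes to -3.0 kcal/mol between the separate, relaxed molecules of the two sides, in electronic energy at ωB97X-D/def2-SVP//B3LYP-D3(BJ)/def2-SVP in the gas phase.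

How far does each barrier stand from that of the geometry's own level? With B3LYP-D3(BJ)/def2-SVP as the reference, B3LYP/6-31G(d)//B3LYP-D3(BJ)/def2-SVP gives a barrier, counted from the separated molecules, that is 7.0 kcal/mol higher, in electronic energy in the gas phase. With B3LYP-D3(BJ)/def2-SVP as the reference, B3LYP-D3(BJ)/6-31G(d)//B3LYP-D3(BJ)/def2-SVP gives a barrier, counted from the separated molecules, that is 1.6 kcal/mol higher, in electronic energy in the gas phase. With B3LYP-D3(BJ)/def2-SVP as the reference, ωB97X-D/def2-SVP//B3LYP-D3(BJ)/def2-SVP gives a barrier, counted from the separated molecules, that is 4.5 kcal/mol higher, in electronic energy in the gas phase.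

What does the dispersion term itself do on the basis set of the geometry's own level? At B3LYP-D3(BJ)/def2-SVP, in electronic energy, the D3(BJ) dispersion term lowers the barrier, counted from the separated molecules, by 5.5 kcal/mol. Outside that comparison, ωB97M-V/def2-TZVP, which benchmarks usually find more accurate, gives this step a barrier of 28.5 kcal/mol on the same geometries.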